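The bonds to be made and broken are named by the atom labels of the reaction as drawn, `[N-:3]=[N+:5]=[O:7].CCC(=O)/[CH:6]=[CH:1]\C>>CCC(=O)[C@H:6]1[N:3]=[N:5][O:7][C@H:1]1C`. As drawn, from left to right, this step is a 1,3-dipolar cycloaddition of nitrous oxide to an alkene. The left side has two molecules. `[N-:3]=[N+:5]=[O:7]` is a chain of three atoms with N5 in the middle: the drawing puts a formal negative charge on N3 and a formal positive charge on N5, and O7 is doubly bonded to N5. Its partner, `CCC(=O)/[CH:6]=[CH:1]\C`, is an open-chain ketone of six carbons, with the C1-C6 double bond next to the carbonyl group. C6 carries one hydrogen and a propanoyl group, and C1 carries one hydrogen and a methyl group; the drawing places these two groups on the same side of the double bond. Two bonds form: O7-C1 joins the oxygen end of the chain to the carbon with the methyl group, and N3-C6 joins the nitrogen end to the carbon with the propanoyl group. O7-N5 drops to a single bond, and C1-C6 drops to a single bond. The right side is one neutral molecule, `CCC(=O)[C@H:6]1[N:3]=[N:5][O:7][C@H:1]1C`, with a five-membered ring of C6, N3, N5, O7 and C1 in that order. C1 and C6 are both drawn with a defined configuration. All energies are electronic energies in the gas phase; the two levels differ in how the energy is computed, not in the structures: the geometries are those of B3LYP-D3(BJ)/def2-SVP; by reaction energy is meant the difference between the separate, relaxed molecules of the two sides. The reaction energy of this step is -4.7 kcal/mol at B3LYP-D3(BJ)/def2-SVP, -10.7 kcal/mol at ωB97M-V/def2-TZVP, a shift of -6.0 kcal/mol. In this class, with 284 steps counted, shifts run from -6.0 kcal/mol to -3.9 kcal/mol in eight cases of ten, with a median of -4.8 kcal/mol; this step is among those counted and lies at the lower end of that span. For a further step in this class, its reaction energy at B3LYP-D3(BJ)/def2-SVP less 4.8 kcal/mol stands for the one at ωB97M-V/def2-TZVP, allowing 1.2 kcal/mol (how far that span reaches from its median); the margin is on the shift between the two levels alone, not on how accurate either level is. For this step the rule yields -4.7 kcal/mol less 4.8 kcal/mol, that is -9.5 kcal/mol; the value computed at ωB97M-V/def2-TZVP is -10.7 kcal/mol; the two values lie 1.2 kcal/mol apart, inside the margin; if the 4.8 kcal/mol is left out, the gap comes to 6.0 kcal/mol.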